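In `[CH:9]#[N+:4][NH-:3].O=[N+]([O-])/[CH:7]=[CH:8]/C1CC1>>O=[N+]([O-])[C@@H:7]1[CH:9]=[N:4][NH:3][C@H:8]1C1CC1`, the alkene carbon C7 bears a nitro group and its neighbour C8 bears a cyclopropyl group, and these two groups stand trans across the C7-C8 double bond as drawn. C7 and C8 each also carry one hydrogen. The other reactant, `[CH:9]#[N+:4][NH-:3]`, is an open chain of three heavy atoms: C9 carries one hydrogen and a triple bond to N4, N4 carries a formal positive charge, and N3 carries one hydrogen and a formal negative charge.

As drawn, from left to right, this step is a 1,3-dipolar cycloaddition of a nitrile imine to an alkene.

The product, `O=[N+]([O-])[C@@H:7]1[CH:9]=[N:4][NH:3][C@H:8]1C1CC1`, is one molecule built on a five-membered ring whose atoms run C7, C9, N4, N3, C8. Two bonds form: C9-C7 joins the carbon end of the chain to the carbon bearing the nitro group, and N3-C8 joins the nitrogen end to the carbon bearing the cyclopropyl group. C7-C8 drops to a single bond. C9-N4, a triple bond on the reactant side, is drawn as a double bond on the product side, and the formal charges on N4 and N3 are gone. C7 and C8 are stereocentres as drawn, each with four different neighbours, one of them a hydrogen.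

Only the level of the energy changes: the geometries are those of B3LYP-D3(BJ)/def2-SVP; each reaction energy is taken between the separate, relaxed molecules of the two sides; the comparison is of electronic energies in the gas phase. From B3LYP-D3(BJ)/def2-SVP to B3LYP-D3(BJ)/def2-TZVP this step's reaction energy goes from -60.7 kcal/mol to -53.1 kcal/mol: the reaction energy shifts by +7.6 kcal/mol. For this class (323 counted steps), the median shift is +6.8 kcal/mol, with eight of ten between +5.8 kcal/mol and +9.1 kcal/mol; this step, one of those counted, lies inside that span. With a further step of this class in hand, add 6.8 kcal/mol to the value at B3LYP-D3(BJ)/def2-SVP, and the result estimates its reaction energy at B3LYP-D3(BJ)/def2-TZVP, with a margin of 2.3 kcal/mol, as far as that span reaches from the median; it is the shift's spread that the margin measures: how near either level comes to the true value is another matter. On this step: -60.7 kcal/mol plus 6.8 kcal/mol gives -53.9 kcal/mol, where B3LYP-D3(BJ)/def2-TZVP gives -53.1 kcal/mol; the difference, 0.8 kcal/mol, is inside the margin. This step's reaction energy is better taken from ωB97M-V/def2-TZVP, which on the same geometries gives -65.5 kcal/mol.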